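The bonds at issue, named by their atom labels, are those of the reaction as drawn: `CC[C:8]1=[CH:1][C@H:7]2O[C@@H:9]1[CH:3]=[CH:4]2>>CC[c:8]1[cH:1][cH:7]o[cH:9]1.[CH:4]#[CH:3]`. As drawn, from left to right, this step is a retro-Diels-Alder loss of an alkyne from a 7-oxanorbornadiene to a furan. Two bonds have to break, C7-C4 and C9-C3, and no bond has to form between atoms that were apart. Four further bonds change their order as drawn. C3-C4 rises to a triple bond. C7-C1 gains double-bond character. C8-C9 gains double-bond character. C1-C8 drops to a single bond.

The reactant, `CC[C:8]1=[CH:1][C@@H:7]2[CH:4]=[CH:3][C@H:9]1O2`, is a bridged bicycle. Its six-membered carbocycle runs through C7, C1, C8, C9, C3 and C4, and a single oxygen atom bridges C7 and C9, the two bridgehead carbons. This bridge divides the skeleton into two five-membered rings. Each holds the oxygen, both bridgeheads and a two-carbon link: one link consists of C1 and C8, the other of C3 and C4, and each link is a double bond as drawn.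

The reactant bears one substituent, an ethyl group on C8. C1, at the other end of that double bond, carries a hydrogen, and so do C3, C4 and both bridgeheads. The two breaking bonds therefore have different surroundings as drawn. C9 has the ethyl-bearing C8 as its neighbour in the ring, whereas C7 has C1 with its hydrogen. At the far end of each breaking bond stands a carbon with one hydrogen, C3 for C9 and C4 for C7.

The products are the furan `CC[c:8]1[cH:1][cH:7]o[cH:9]1` and the alkyne `[CH:4]#[CH:3]`. The furan ring is made up of the oxygen, C7, C1, C8 and C9, the five atoms of the reactant ring that carries the ethyl group. The oxygen keeps its bonds to C7 and C9, and the ethyl group stays on C8, next to C9. No bond of the ethyl group changes. The alkyne consists of C3 and C4, each with its hydrogen, and carries no substituent. C7 and C9 are drawn with a defined configuration in the reactant, and neither product has a stereocentre.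

At B3LYP-D3(BJ)/def2-SVP in the gas phase: electronic energies, counted from the minimum at the reactant end of the path; a bond's progress is the share made of its change in Wiberg bond order between the path's two ends. The step has a barrier of 37.0 kcal/mol and a reaction energy of +10.4 kcal/mol. At the saddle point C7-C4 measures 2.17 Å (bond order 0.39) and C9-C3 measures 2.16 Å (bond order 0.40). On the mean the two breaking bonds have come 60% of their way at the saddle point; the 90 steps of its class computed alike show a median of 60%, eight of ten between 59% and 62%: this step lies at that median. These steps split at their median reaction energy, +11.2 kcal/mol: the less uphill half has its saddle points at a median of 60%, the other half at 61%: in this class the two halves do not part clearly; this step is of the less uphill half. Three classes, computed alike and ordered by their median reaction energies, each with that median and, behind it, the median of how far the bonds have come at its saddle points: 123 steps of the kind a 1,3-dipolar cycloaddition of an azomethine ylide to an alkyne: -67.2 kcal/mol, 21%; 299 steps of the kind a 1,3-dipolar cycloaddition of a sulfine (a thiocarbonyl oxide) to an alkene: -30.6 kcal/mol, 37%; this step's own class, 90 steps: +11.2 kcal/mol, 60%. At the more reliable ωB97M-V/def2-TZVP the median reaction energy for the 1,3-dipolar cycloaddition of a sulfine to an alkene would be about -27 kcal/mol in place of -30.6 kcal/mol.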